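Student: What happens when the methyl group of `C[C@H]1NCC1=O` is moved from carbon to nitrogen, and how high does a forecast from the structures alone put the barrier?

Tutor: The forecaster thought at once of a shift of a methyl group between two neighbouring ring atoms. Let me set out the drawn structures, and after that the rest of its reasoning. With labels the reaction is `O=[C:6]1C[NH:1][C@@H:2]1[CH3:9]>>[O-][C:6]1=[CH:2][NH+:1]([CH3:9])C1`. In the reactant the methyl carbon C9 sits on the ring carbon C2, which stands between the nitrogen N1 and the carbonyl carbon C6 of a four-membered ring. In the product the methyl carbon sits on N1. So C9-N1 forms and C9-C2 breaks. As drawn, C2-C6 rises to a double bond, the bond from C6 to oxygen drops to a single bond, the nitrogen bears a formal positive charge and the oxygen a formal negative one. At the saddle point the three reacting atoms C9, N1 and C2 make a ring of three.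

Now the forecast. The forecaster reasoned that separated charges with no solvent around them should cost a great deal of energy, so that the product should lie above the reactant. It reasoned that the lone pair on nitrogen would draw the methyl group over, and that the neighbouring carbonyl group would take up the electrons left on C2. The forecaster judged a methyl group to be a poor migrating group. It also expected the small bridged ring, joined to the four-membered ring, and the growing charge separation to add to the cost. From these reasons the forecaster expected a very high barrier. The forecaster argued that a saddle point before a product of high energy should look like that product. The bond from the methyl carbon to C2 was expected to be the longer of the two, with the methyl carbon closer to N1.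

Next comes the calculated picture of the saddle point. The geometry there has 1.87 Å for C9-N1 and 2.10 Å for C9-C2 at the transition state. For scale, the calculation gives C9-C2 measuring 1.52 Å in the reactant as the data set optimised it and C9-N1 measuring 1.50 Å in the product as the data set optimised it. The vibrational analysis of the saddle point yields a single imaginary frequency of 908i cm-1.

A word on the bookkeeping of electrons: the bond orders are of Wiberg's kind, in the IAO basis and the charges are IAO charges, at B3LYP-D3(BJ)/def2-SVP on the data set's geometries. The calculation gives a C9-N1 bond order of 0.49 at the transition state and a C9-C2 bond order of 0.39, beside a C2-C6 bond order of 1.28. On how far each has come: C9-N1 has made 50% of its change in bond order, and C9-C2 has made 63% of its change in bond order. The calculation also gives a synchronicity of 0.89 at the transition state. For the carbon that gives up the methyl group it finds a charge of -0.05 e on C2 in the reactant as the data set optimised it and a charge of -0.26 e on C2 at the transition state.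

Now the question of height can be taken up, and a convention is needed for it: the level is B97-D3/def2-mSVP in the gas phase and the energies are given in enthalpy, unless something else is named; a barrier is counted from the reactant as the data set optimised it. The energies at B97-D3/def2-mSVP are those of the data set of Grambow, Pattanaik and Green; the set checked that the motion of the imaginary mode fits the bonds that change and reports no path followed down from the saddle point; bond orders, charges and any energy named at B3LYP-D3(BJ)/def2-SVP are ours, on the data set's geometries. For the forward direction the calculation gives a barrier of 88.2 kcal/mol in enthalpy at B97-D3/def2-mSVP in the gas phase (above the reactant as the data set optimised it). For the balance between the two sides it gives a reaction energy of 30.7 kcal/mol in enthalpy at B97-D3/def2-mSVP in the gas phase (between the two sides as the data set optimised them). For the way back it gives a reverse barrier of 57.5 kcal/mol in enthalpy at B97-D3/def2-mSVP in the gas phase (above the product as the data set optimised it).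

That leaves the verdicts, item by item. On the height: the blind forecast of 68.0 kcal/mol for the barrier in enthalpy at B97-D3/def2-mSVP in the gas phase (above the reactant as the data set optimised it) came out 20.2 kcal/mol too low. On the new bond to nitrogen: the blind forecast of 2.05 Å for C9-N1 at the transition state came out 0.18 Å too long. On the bond to the ring carbon: the forecast of 2.15 Å for C9-C2 came out 0.05 Å too long, which counts as a hit. On the look of the saddle point: the blind forecast that the transition state would be late does not hold: the transition state is central.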